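In `C[C@H:5]1[CH:9]=[C:7](c2cccc(C#N)c2)[CH2:2][S:8]1(=O)=O>>C/[CH:5]=[CH:9]\[C:7](c1cccc(C#N)c1)=[CH2:2].O=[S:8]=O`, S8 bears two oxygens, each drawn with a double bond, and its two carbon neighbours are C5 and C2. C5 carries a methyl group and one hydrogen and is a stereocentre as drawn. C2 is a methylene carbon. Next to C2 stands C7, which bears a phenyl ring with a cyano group in the meta position. Next to C5 stands C9, which bears one hydrogen.

The step drawn here, read from left to right, is a cheletropic loss of sulfur dioxide from a 3-sulfolene to a diene.

What is each molecule? The reactant `C[C@H:5]1[CH:9]=[C:7](c2cccc(C#N)c2)[CH2:2][S:8]1(=O)=O` is a five-membered ring of four carbons and one sulfur, with one carbon-carbon double bond. The product side holds two separate molecules. The diene `[CH2:2]=[C:7](/[CH:9]=[CH:5]\C)c1cccc(C#N)c1` is an open chain that runs from the methyl carbon through C5, C9 and C7 to C2. The other product, `O=[S:8]=O`, is sulfur dioxide: S8 with its two oxygens and no bond to carbon.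

Which bonds are gone? C5-S8 breaks, and C2-S8 breaks. The ring opens at S8, on both of its sides.

Which bonds are new? No two atoms that stand apart in the reactant are joined on the product side; the change lies in the bond orders of the carbon chain. C5-C9 rises to a double bond. C7-C2 rises to a double bond. C9-C7 drops to a single bond.

What has become of the reacting carbons? The stereocentre at C5 is gone: C5 is now an alkene carbon with its methyl group and one hydrogen. The double bond between C5 and C9 is drawn cis, with the methyl group and C7 on the same side. C2 is now the methylene end of the diene.

The geometries come from B3LYP-D3(BJ)/def2-SVP and stay the same at both levels; a reaction energy is the difference between the separate, relaxed molecules of the two sides; all energies are electronic energies in the gas phase. At B3LYP/def2-SVP this step's reaction energy is 5.5 kcal/mol; at B3LYP-D3(BJ)/def2-SVP it is 11.4 kcal/mol: the reaction energy shifts by +5.9 kcal/mol. In this class, with 493 steps counted, the median shift is +7.6 kcal/mol and eight of ten fall between +6.3 kcal/mol and +10.1 kcal/mol; among those counted, this step lies under that span. With a further step of this class in hand, its reaction energy at B3LYP/def2-SVP plus 7.6 kcal/mol stands for the one at B3LYP-D3(BJ)/def2-SVP, with a margin of 2.5 kcal/mol, as far as that span reaches from the median; it is the shift's spread that the margin measures: how near either level comes to the true value is another matter. This step by the rule: 5.5 kcal/mol plus 7.6 kcal/mol comes to 13.1 kcal/mol; the calculation at B3LYP-D3(BJ)/def2-SVP has 11.4 kcal/mol, a gap of 1.7 kcal/mol, inside the margin; a step beyond the span's end nearer the median can still lie inside the margin, which is the span's longer side. This step's reaction energy is better taken from ωB97M-V/def2-TZVP, which on the same geometries gives +19.7 kcal/mol.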